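Could you take me through what changes in this step, atom by atom?

Start with the groups at the reacting atoms, as drawn in `COC(=O)Oc1cc[c:7]([O:2]/[C:9](C(F)(F)F)=[N:8]/C)cc1>>COC(=O)Oc1cc[c:7]([N:8](C)[C:9](C(F)(F)F)=[O:2])cc1`: the trifluoromethyl group stands on C9, the methyl group stands on N8, and C7 is a carbon of the benzene ring, with the methyl carbonate group on the ring carbon opposite it.

As drawn, from left to right, this step is a Chapman rearrangement.

On the left stands a single molecule, an aryl imidate. Its O2 bridges C7 and C9, and N8 is bonded to C9 by a double bond. On the right stands a single molecule again, a tertiary amide. Its O2 is bonded to C9 alone, as the oxygen of a carbonyl group, and N8 carries three single bonds, to C7, to C9 and to the methyl group.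

Now take the changes one bond at a time. C7-N8 is the new bond on the product side, and it joins the ring carbon to the nitrogen. C7-O2 is gone, which leaves the ring with no bond to that oxygen. O2-C9 rises to a double bond. C9-N8 drops to a single bond. Two bonds are drawn as forming or breaking at C7, one of each, and the other two changes lie between C9 and its two heteroatoms.

A reaction energy here is the product side's energy less the reactant side's, taken between the reactant and the product, each at its lowest located minimum; throughout this class one molecule becomes another; everything here is at B3LYP-D3(BJ)/def2-SVP in the gas phase, the geometries and harmonic frequencies too; 298.15 K, every species an ideal gas at 1 atm. This step's reaction energy: -21.9 kcal/mol in electronic energy, -20.3 kcal/mol in free energy; the correction is +1.6 kcal/mol. +1.3 kcal/mol is the entropy term by itself: with the count of molecules unchanged, translation carries over and rotation nearly so; zero-point energy and thermal enthalpy make up the other +0.3 kcal/mol of the correction. Over 14,077 computed steps of every class in which one molecule becomes another (up to 26 non-hydrogen atoms), 0.0 kcal/mol is the median correction, and from -1.7 kcal/mol to +2.8 kcal/mol lie four in five; for any such step of a class not counted here the electronic reaction energy stands as the estimate; margin 2.8 kcal/mol. Among 151 counted steps of this class the median correction is +1.0 kcal/mol; +0.4 kcal/mol to +1.9 kcal/mol holds four in five; the step told here stands inside that range. The reaction energy in free energy of a further step of this class is estimated by its electronic reaction energy plus 1.0 kcal/mol, the margin being 0.9 kcal/mol, that range's farthest reach from its median; it is the correction's spread that the margin measures: how accurate the reaction energy is at this level is another matter. Here the rule by the count of molecules leaves -21.9 kcal/mol as it stands, and the calculation gives -20.3 kcal/mol: a gap of 1.6 kcal/mol, inside that rule's margin of 2.8 kcal/mol. By the class's rule the estimate is -21.9 kcal/mol plus 1.0 kcal/mol, or -20.9 kcal/mol: a gap of 0.6 kcal/mol to the computed -20.3 kcal/mol, inside that rule's margin of 0.9 kcal/mol; of the two the class's rule lands nearer.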